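Which groups sit on or next to the reacting atoms of `Fc1cccc(-c2cccc[n:6]2)c1.[CH2:1]1[O:3][O:2]1>>Fc1cccc(-c2cccc[n+:6]2[O-:3])c1.[CH2:1]=[O:2]`?

As drawn, from left to right, this step is an oxidation of a pyridine at nitrogen to its N-oxide by a dioxirane.

On the pyridine side, the reacting atom is N6, a member of a six-membered ring. N6 is bonded to two ring carbons and bears no hydrogen. One of these two neighbours carries a hydrogen. The other carries a phenyl ring, joined by a single bond between the two rings, and that phenyl ring has a fluorine meta to this bond. The aryl group therefore stands next to the reacting nitrogen, and the fluorine stands out on the far ring.

What sits at the reacting atoms of the other molecule? The dioxirane is a three-membered ring of one carbon and two oxygens. Its carbon, C1, carries two hydrogens. O2 and O3 are bonded to each other and to C1, and neither oxygen bears any further group.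

Which bonds change between these atoms? N6-O3 forms. O3-O2 breaks, and O3-C1 breaks, so O3 is lost from the three-membered ring and passes to the nitrogen. O2-C1 rises to a double bond.

What is new in the products? N6 now bears O3 as a third neighbour, with a formal positive charge on N6 and a formal negative charge on O3. C1 and O2 make up formaldehyde.

Electronic energies in the gas phase, barriers from the separated molecules; both levels on geometries from B3LYP-D3(BJ)/def2-SVP.

+0.8 kcal/mol: by so much this step's barrier moves from B3LYP-D3(BJ)/def2-SVP, 9.6 kcal/mol, to B3LYP-D3(BJ)/def2-TZVP, 10.4 kcal/mol.

In its class the 33 steps computed alike have a median move of +0.9 kcal/mol; the middle eight tenths reach from +0.2 kcal/mol to +2.2 kcal/mol: this step lies inside that span.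

The steps scatter around the class's median move, +0.9 kcal/mol, by more than its size, so mind the allowance first; for a next step computed alike, put the B3LYP-D3(BJ)/def2-TZVP barrier at the B3LYP-D3(BJ)/def2-SVP barrier plus the class's median, allowance 1.3 kcal/mol: in the class itself that held for eight of ten or more of the steps.

The bare distance between this step's two barriers is 0.8 kcal/mol; once the median is added the distance is 0.1 kcal/mol (the sum: 10.5 kcal/mol): within the allowance.

The 33 steps counted do not include this step.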